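The forecaster had the drawn structures of the substrate and the cyclohexanone proline enamine, the list of bonds that change, the level and the medium. It had no number from the calculation: no energy, no length, no bond order. The reaction in front of it, with labels on the reacting atoms, is `CC[C@@H](C)[C@H]([CH:4]=[O:9])C.[CH:1]1CCCC[C:8]=1[N:3]1[C@@H](CCC1)[C:2]([OH:7])=O>>[C:8]1(/CCCC[C@@H:1]1[C@@H:4]([OH:9])[C@H](C)[C@H](C)CC)=[N+:3]1/CCC[C@H]1[C:2](=O)[O-:7]`.

The step is an addition of a proline enamine to an aldehyde.

What can be read off the drawing? Two bonds form and one breaks. C4-C1 forms between the aldehyde carbon and the ring carbon of the enamine. H7-O7 breaks and O9-H7 forms, which carries H7 from the acid oxygen to the aldehyde oxygen. C8-C1 becomes single, N3-C8 turns into a double bond, and C4-O9 becomes a single bond. In the product N3 bears a positive formal charge and O7 a negative one.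

How high should the barrier be, judged from the structures alone? The forecaster reasoned that C1 would attack C4 while the acid handed H7 to O9. It reasoned that this delivery should remove the cost of charge separation. It expected the branch next to C4 to add some cost at the forming bond, and it guessed the barrier from that balance.

Where should H7 lie between the two oxygens? The forecaster pictured a late transition state. It reasoned that alkoxide-like O9 would be a much stronger base than the carboxylate, so the proton should move substantially. It expected H7 close to the midpoint of the two oxygens and very slightly nearer O9.

How high is the barrier in the calculation?

Behind both geometries and energies stands a neural network potential named OrbMol v2.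

Gas-phase electronic energy is meant, counted from the complex of both partners, where nothing else is named.

The calculation arrives at a barrier of 21.2 kcal/mol. The blind forecast of 13.0 kcal/mol for the barrier lay 8.2 kcal/mol too low. For the two sides of the step, it has a reaction energy of -0.1 kcal/mol, from one end of the path to the other. One initial conformer underlies the barrier.

How far has the carbon skeleton changed? The bond orders are Wiberg values, from GFN2-xTB. The computed structure shows C4-C1 of length 2.03 Å at the saddle point, with C4-C1 of length 1.57 Å at the path's end for comparison. The same bond carries the figure C4-C1 with a bond order of 0.43 in the transition structure. The enamine's own bonds appear as C8-C1 with a bond order of 1.32 and N3-C8 with a bond order of 1.40. The aldehyde and the acid group contribute C4-O9 with a bond order of 1.40 and O7-C2 with a bond order of 1.28.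

And the proton between O7 and O9? Its two bonds appear as H7-O7 with a bond order of 0.52 and O9-H7 with a bond order of 0.31. The bond to the acid oxygen spans H7-O7 measuring 0.98 Å at the reactant end and H7-O7 measuring 1.12 Å in the transition structure. The forecast of 1.22 Å for H7-O7 ended up 0.10 Å too long. Toward the aldehyde oxygen, the structures give O9-H7 measuring 0.98 Å at the path's end and O9-H7 measuring 1.30 Å at the transition state. The guess of 1.20 Å for O9-H7 turned out 0.10 Å too short. The potential was fitted to ωB97M-V/def2-TZVPD. The energy of the saddle point was lowered by three tenths of a kcal/mol, a correction fitted to DFT on related steps.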